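Student: Which bonds have to be made and broken in `CO/[C:1](=[N:2]\C)[N-:3][N+:4]#[C:6]c1cccc([N+](=O)[O-])c1>>CO[c:1]1[n:2](C)[c:6](-c2cccc([N+](=O)[O-])c2)[n:4][n:3]1`?

Tutor: C6-N2 is the bond to be made, and no bond between the labelled atoms has to be broken outright. As drawn, from left to right, this step is a ring closure of an N-imidoyl nitrile imine to a 4H-1,2,4-triazole.

Start with the reactant, an open chain of five reacting atoms: N2, C1, N3, N4 and C6. C1 is the imidoyl carbon. It carries a methoxy group and is double-bonded to N2, which carries a methyl group. C1 also has a single bond to N3, the nitrogen with the formal negative charge. N3 is singly bonded to N4, which has the formal positive charge, and N4 is triple-bonded to C6. C6 carries a phenyl ring with a nitro group in the meta position. N2 and C6 are the two ends of the chain.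

In the product, the new bond closes a five-membered ring of C1, N2, C6, N4 and N3, and the formal charges on N3 and N4 are gone. Drawn with localised bonds, C1-N2 drops to a single bond, N3-C1 rises to a double bond, and C6-N4 drops to a double bond. N2 now bears its methyl group and is bonded to both C1 and C6, and C6 is bonded to N2, N4 and the aryl ring.

Both barriers count from the reactant at its lowest located minimum, at B3LYP-D3(BJ)/def2-SVP in the gas phase, with geometries and harmonic frequencies of that level; in this class one molecule passes through the saddle point. No vibration is ever at rest; what all of them keep at absolute zero is the zero-point energy, and its change enters the barrier. A barrier of 5.0 kcal/mol with zero-point energy stands beside this step's electronic barrier of 5.4 kcal/mol: the correction is -0.4 kcal/mol. 65 steps counted for the class: a median correction of -0.5 kcal/mol, four in five between -0.6 kcal/mol and -0.4 kcal/mol; this step's correction lies at the upper end of that range. The class's lesson for a further step: electronic barrier less 0.5 kcal/mol for the barrier with zero-point energy; a margin of 0.1 kcal/mol covered at least four in five counted steps. Applied here the rule yields 4.9 kcal/mol, the calculation 5.0 kcal/mol; that leaves 0.1 kcal/mol, which is inside the margin.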